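Question: in the rearrangement `C[C:6](C)([O:2]N)[C:1](C)(N)[CH3:7]>>C[C:6](C)([CH3:7])[C@:1](C)(N)[O:2]N`, how high is the barrier, and what does the transition state look like?

The forecaster could see the two drawn structures, the list of bonds that change, and the kind of calculation that was to be done; it could see no energy, no length and no bond order. The structures say this. In `C[C:1]([CH3:7])(N)[C:6](C)(C)[O:2]N` the methyl carbon C7 is attached to C1, which also carries the amino group, and the oxygen O2 of the aminooxy group is attached to the neighbouring carbon C6. In `C[C:6](C)([CH3:7])[C@:1](C)(N)[O:2]N` the two groups have changed places. C1-C7 breaks and C6-O2 breaks. C6-C7 forms and C1-O2 forms. The reacting atoms C1, C6, C7 and O2 make up a ring of four atoms at the transition state.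

The forecaster reasoned that both migrating groups would bridge the central carbon-carbon bond at once. It reasoned that two bonds would have to be partly broken in one motion and that a methyl group, lacking a lone pair, should be a poor bridging group, so a costly step was expected. The forecaster thought that the amino group on C1 would ease the departure of the methyl group and that the lone pairs on O2 would let the oxygen bridge tolerably, so it expected the cost to stay short of extreme. The forecaster assumed that the energies of the two ends would differ only slightly, so O2 was expected to lie roughly midway between C1 and C6. Both carbon-oxygen distances should then be stretched to nearly equal values, with the forming one expected to be marginally the shorter. The transition state as a whole was expected to be central.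

Now the geometry of the optimised saddle point. The oxygen leaves a bond that starts as C6-O2 at 1.45 Å at the reactant end of the path, and the saddle point has C6-O2 at 2.20 Å at the transition state. For this breaking bond, the forecast of 2.00 Å for C6-O2 is 0.20 Å shorter than the calculated value. On the other side of the oxygen the structure shows C1-O2 at 2.48 Å. The forecast of 1.95 Å for C1-O2 is 0.53 Å shorter than the calculated value. The methyl carbon is found with C1-C7 at 2.18 Å and C6-C7 at 2.17 Å.

How far has each bond come? Here by bond order is meant the Wiberg bond order in the IAO basis, by charge the IAO charge. For the two breaking bonds, C6-O2 has made 78% of its change in bond order at the transition state, and C1-C7 has made 69% of its change in bond order. For the two forming bonds, C6-C7 has made 35% of its change in bond order, and C1-O2 has made 3% of its change in bond order. Over the set, the four forming and breaking bonds have made 46% of their change in bond order on average. On the position of the saddle point, the blind forecast that the transition state would be central holds: this is a central transition state.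

What remains is the energy, and what follows is electronic energy at B3LYP-D3(BJ)/def2-SVP in the gas phase wherever nothing else is named, with each barrier counted from the minimum at the reactant end of the path. The two ends of the path are joined by a reaction energy of -3.6 kcal/mol in electronic energy between the minima at the two ends of the path at B3LYP-D3(BJ)/def2-SVP in the gas phase. The climb to the four-membered arrangement is a barrier in electronic energy above the minimum at the reactant end of the path at B3LYP-D3(BJ)/def2-SVP in the gas phase that comes to 77.4 kcal/mol. Set against that, the blind forecast of 45.0 kcal/mol for the barrier in electronic energy above the minimum at the reactant end of the path at B3LYP-D3(BJ)/def2-SVP in the gas phase lies 32.4 kcal/mol under the calculated value. This step's barrier is better taken from ωB97M-V/def2-TZVP, which on the same geometries gives 84.8 kcal/mol.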